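Question: for the fragmentation `[H]/N=[CH:5]\[CH2:9][CH:4]=O>>N=[C:5]=[CH2:9].O=[CH2:4]`, which bonds change, what does the four-membered transition state look like, and how high is the barrier?

The reactant `[H]/N=[CH:5]\[CH2:9][CH:4]=O` is a chain of three carbons with a heteroatom at either terminus. C5 is the imine carbon: it is doubly bonded to nitrogen and carries H5. C9 is the methylene carbon in the middle, singly bonded to C5 on one side and to C4 on the other. C4 is the aldehyde carbon, doubly bonded to oxygen and bearing one hydrogen of its own. The products are `N=[C:5]=[CH2:9]` and `O=[CH2:4]`. Setting the drawings side by side gives the list of changes. C5-H5 breaks. C4-H5 forms. C9-C4 breaks, which divides the chain into two molecules. C9-C5 rises to a double bond. The atoms C5, H5, C4 and C9 make up a ring of four atoms at the transition state.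

What would one expect from the structures alone? The forecaster reasoned that a four-centre ring should give poor orbital overlap, so the barrier should be large. It thought that the aldehyde carbon would take up a hydrogen with some hydride character readily, and that the nitrogen lone pair would support the developing cumulated double bond. The forecaster held that these aids would only trim the cost. On geometry, the forecaster argued that a carbon-carbon single bond that must break completely should be stretched strongly where the hydrogen sits between its two carbons. It therefore expected the carbon-carbon bond to have given up much of its bond order while the new bond to hydrogen would be only partly made.

Now the geometry of the saddle point. The calculation gives C4-H5 at 1.25 Å and C5-H5 at 1.74 Å and C9-C4 at 1.67 Å at the transition state. On the new bond to hydrogen: the forecast of 1.45 Å for C4-H5 came out 0.20 Å too long. On the carbon-carbon bond: the forecast of 2.10 Å for C9-C4 came out 0.43 Å too long.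

How far has each bond come? A word on definitions is needed here: by bond order is meant the Wiberg bond order in the IAO basis, by charge the IAO charge, at B3LYP-D3(BJ)/def2-SVP on the data set's geometries. The calculation finds that C4-H5 has made 70% of its change in bond order at the transition state, and that C5-H5 has made 79% of its change in bond order. For the carbon-carbon bond it finds that C9-C4 has made 24% of its change in bond order. For the two breaking bonds the calculation finds that the bond order of C9-C4 at the transition state, 0.75, is larger than that of C5-H5, 0.20. On the comparison that was forecast: the blind forecast that C9-C4 would be further along than C4-H5 at the transition state does not hold: at the transition state, C9-C4 is less advanced than C4-H5. The bond that is to become double shows a bond order of 1.14 for C9-C5 at the transition state. Does the hydrogen carry hydride character in the ring? The calculation gives a charge of 0.04 e on H5, next to a charge of 0.12 e on C4. As for where the saddle point stands overall, on average the three forming and breaking bonds stand at 57% of their change in bond order, and the saddle point is central.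

Now the energies, with their convention stated once: unless something else is named, an energy here is an electronic energy at B3LYP-D3/TZVP in the gas phase, and a barrier is counted from the reactant as the data set optimised it on its own. The energies are the RGD1 data set's own, at B3LYP-D3/TZVP; the set assigned the saddle point to this reaction with a trained classifier and reports no path followed from it at a DFT level; bond orders and charges are ours, at B3LYP-D3(BJ)/def2-SVP on the data set's geometries. For the forward step the calculation gives a barrier of 76.7 kcal/mol in electronic energy at B3LYP-D3/TZVP in the gas phase (above the reactant as the data set optimised it on its own). On that height: the blind forecast of 68.0 kcal/mol for the barrier in electronic energy at B3LYP-D3/TZVP in the gas phase (above the reactant as the data set optimised it on its own) came out 8.7 kcal/mol too low. For the two sides the calculation gives a reaction energy of 28.8 kcal/mol in electronic energy at B3LYP-D3/TZVP in the gas phase (between the molecules of the two sides, each as the data set optimised it on its own). For the way back it gives a reverse barrier of 47.9 kcal/mol in electronic energy at B3LYP-D3/TZVP in the gas phase (above the separate products, each as the data set optimised it on its own).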